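Note to self: one swap, nothing else. The tert-butyl member starts from `CC(C)(C)[C:9]1([C:2](=O)[N-:6][Br:7])CC1`, the phenyl member from `c1ccc([C:9]2([C:2](=[O:5])[N-:6][Br:7])CC2)cc1`, and the group on C9 is the whole difference between them. Both structures keep the same three-membered ring. Both also keep the carbonyl carbon C2 and, on it, N6 with the negative charge and Br7.

Drawn out for the tert-butyl member, the step is `CC(C)(C)[C:9]1([C:2](=O)[N-:6][Br:7])CC1>>CC(C)(C)[C:9]1([N:6]=[C:2]=O)CC1.[Br-:7]`; the phenyl member runs the same way with its own group on C9. Reading the drawing: C9-C2 breaks, C9-N6 forms, N6-Br7 breaks, and C2-N6 rises to a double bond. So the varied group sits directly on an atom that loses one bond and gains another in this step.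

What does the swap do to the barrier? And what does each transition state look like?

Conventions for these notes: here the level is ωB97M-V/def2-TZVP//B3LYP-D3(BJ)/ma-def2-SVP (with p functions on hydrogen) in a conductor-like polarizable continuum model of water, energies are told in electronic energy and a barrier is measured from the reactant at its lowest located minimum, save where something else is named; the geometries were optimised in that medium too. In the calculation, from the tert-butyl member to the phenyl member the barrier in electronic energy above the reactant at its lowest located minimum at ωB97M-V/def2-TZVP//B3LYP-D3(BJ)/ma-def2-SVP (with p functions on hydrogen) in a conductor-like polarizable continuum model of water goes up by 1.1 kcal/mol, from 16.8 kcal/mol to 17.9 kcal/mol.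

Now each transition state, bond by bond. By bond order is meant the Wiberg bond order in the IAO basis, at B3LYP-D3(BJ)/ma-def2-SVP (with p functions on hydrogen). The group stands on C9. The next bonds to ask about are the two at that atom, C9-N6 and then C9-C2, each set beside N6-Br7, the bond to the departing bromine.

How does C9-N6 stand beside N6-Br7 in each member? N6-Br7 is further along than C9-N6 at the transition state of the tert-butyl member, and at the transition state of the phenyl member, N6-Br7 is further along than C9-N6.

And C9-C2, the bond that parts C9 from the carbonyl carbon? At the transition state of the tert-butyl member, C9-C2 is less advanced than N6-Br7, and at the transition state of the phenyl member, C9-C2 is less advanced than N6-Br7.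

Next, the two members bond against bond, along with how evenly the bonds change. Side by side, the two members are about the same in the mean share of their change in bond order that the three forming and breaking bonds have made, the share of its change in bond order that C9-N6 has made, the share of its change in bond order that C9-C2 has made, the share of its change in bond order that N6-Br7 has made and the synchronicity, all at the transition state.

Where does the saddle point sit along each path? The transition state is central in both members.

Where does the step end? For the two ends of the path, the calculation finds that the reaction energy in electronic energy between the separate, relaxed molecules of the two sides at ωB97M-V/def2-TZVP//B3LYP-D3(BJ)/ma-def2-SVP (with p functions on hydrogen) in a conductor-like polarizable continuum model of water for the phenyl member, -37.1 kcal/mol, is higher than that for the tert-butyl member, -40.7 kcal/mol.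

One final comparison for the file, on the barriers again: the barrier in electronic energy above the reactant at its lowest located minimum at B3LYP-D3(BJ)/ma-def2-SVP (with p functions on hydrogen) in a conductor-like polarizable continuum model of water for the tert-butyl member, 13.0 kcal/mol, and that for the phenyl member, 13.7 kcal/mol, are about the same.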